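Student: Which bonds have to be made and broken in `COC(=O)[C:7]([C:2](CC#N)=[CH2:6])=[N+:1]=[N-:5]>>COC(=O)[C:7]1=[C:2](CC#N)[CH2:6][N:5]=[N:1]1`, and what does the barrier of this step come to?

Tutor: One bond has to be made, C6-N5, and none is broken outright. C6-C2 and C7-N1 drop to single bonds and C2-C7 rises to a double bond.

The step drawn here, read from left to right, is a 1,5-electrocyclisation of a vinyldiazo compound to a 3H-pyrazole.

Take the reactant `[CH2:6]=[C:2](CC#N)[C:7](=[N+:1]=[N-:5])C(=O)OC` along its chain. C7 carries the ester group, and it is the carbon of the diazo unit, which runs C7, N1, N5 with the positive formal charge on N1 and the negative one on the terminal atom N5. C7 is also bonded to C2, and C2 carries the cyanomethyl group and is drawn double to C6, a methylene end with two hydrogens. The atoms C7, C2, C6, N5 and N1 are linked in an open row, with C6 and N5 as its two free ends.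

What is new in the product `COC(=O)[C:7]1=[C:2](CC#N)[CH2:6][N:5]=[N:1]1` is a five-membered ring, closed by the bond from C6 to N5. C6 is now a ring methylene bearing N5, and the formal charges are gone from N1 and N5, which are now neutral ring nitrogens.

Both barriers count from the reactant at its lowest located minimum, at B3LYP-D3(BJ)/def2-SVP in the gas phase, with geometries and harmonic frequencies of that level; in this class one molecule passes through the saddle point. To the electronic barrier is added the change in zero-point energy, the energy that a molecule's vibrations keep even at absolute zero. With zero-point energy the barrier of this step reads 26.5 kcal/mol, in electronic energy 27.6 kcal/mol: they differ by the correction, -1.1 kcal/mol. -1.0 kcal/mol is the median correction over 74 of the class's steps, and -1.2 kcal/mol to -0.8 kcal/mol holds four in five of them; the step told here lies inside that range. On a further step of the class take 1.0 kcal/mol off the electronic barrier and keep a margin of 0.2 kcal/mol: that held in at least four of five counted steps. For this step the median correction gives 26.6 kcal/mol, the computed barrier 26.5 kcal/mol: a gap of 0.1 kcal/mol, inside the margin.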